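`C[N+:9]([B-:5](F)(F)[CH2:7][C:8](C(F)(F)F)=[CH2:2])=[CH2:3]`

Two bonds decide this step: C2-C3 and C7-B5. I put the drawing down and read from it: `C[N+:9]([B-:5](F)(F)[CH2:7][C:8](C(F)(F)F)=[CH2:2])=[CH2:3]>>C[N:9]([B:5](F)F)[CH2:3][CH2:2][C:8](C(F)(F)F)=[CH2:7]`. C2-C3 forms. C7-B5 breaks. On the left, B5 carries two fluorines and a formal negative charge, and N9 carries a methyl group and a formal positive charge. B5 is bonded to N9 and to C7. C7 is bonded to C8, and C8 bears the trifluoromethyl group. C2 is a methylene end, double-bonded to C8. C3 is a methylene end, double-bonded to N9. I walk the atoms round: C2, C3, N9, B5, C7, C8, and back to C2. At the saddle point the reacting atoms form a ring of six atoms, in a boat. C2-C8 drops to a single bond. N9-C3 drops to a single bond. C8-C7 rises to a double bond. The formal charges are gone on the right. The step drawn here, read from left to right, is a transfer of the allyl group from boron to the imine carbon within the adduct of an allylborane with an imine, over a ring of six, giving an aminoborane.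

Now my questions. How high is this saddle point? Which number do I call the barrier? What happens to that number when I change the kind of energy? Where do I start counting? I take them in turn.

I need a convention before any figure: the setting, unless another is named: electronic energy, ωB97M-V/def2-TZVP//B3LYP-D3(BJ)/def2-SVP, the gas phase, with a barrier measured from the reactant at its lowest located minimum. I begin with the bare value, and the calculation gives a barrier of 21.1 kcal/mol above the reactant at its lowest located minimum, in electronic energy at ωB97M-V/def2-TZVP//B3LYP-D3(BJ)/def2-SVP in the gas phase. Zero-point energy is my next stop, and there the step shows a barrier of 20.9 kcal/mol above the reactant at its lowest located minimum, in electronic energy with zero-point energy at ωB97M-V/def2-TZVP//B3LYP-D3(BJ)/def2-SVP in the gas phase. Enthalpy comes next, with a barrier of 20.4 kcal/mol above the reactant at its lowest located minimum, in enthalpy at ωB97M-V/def2-TZVP//B3LYP-D3(BJ)/def2-SVP in the gas phase.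

The next activation quantity is the difference in thermodynamic potential, at fixed temperature and pressure, between the saddle point and the reactant it is counted from. Here the step has a barrier of 21.4 kcal/mol above the reactant at its lowest located minimum, in free energy (harmonic, 1 atm) at ωB97M-V/def2-TZVP//B3LYP-D3(BJ)/def2-SVP in the gas phase. I switch the treatment of the low modes and write down a barrier of 21.4 kcal/mol above the reactant at its lowest located minimum, in free energy (low modes after Grimme, 1 atm) at ωB97M-V/def2-TZVP//B3LYP-D3(BJ)/def2-SVP in the gas phase. I switch the standard state and write down a barrier of 21.4 kcal/mol above the reactant at its lowest located minimum, in free energy (harmonic, 1 M) at ωB97M-V/def2-TZVP//B3LYP-D3(BJ)/def2-SVP in the gas phase. With both switched, I have a barrier of 21.4 kcal/mol above the reactant at its lowest located minimum, in free energy (low modes after Grimme, 1 M) at ωB97M-V/def2-TZVP//B3LYP-D3(BJ)/def2-SVP in the gas phase.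

That leaves the starting point. This is one molecule, with one reactant on the left. So far I have counted from its lowest minimum. The minimum at the reactant end of the path is a starting point of its own. Counted from there, the step has a barrier of 21.2 kcal/mol above the minimum at the reactant end of the path, in electronic energy at ωB97M-V/def2-TZVP//B3LYP-D3(BJ)/def2-SVP in the gas phase.

Where does the step lead? I note a -21.4 kcal/mol reaction energy between the minima at the two ends of the path, in electronic energy at B3LYP-D3(BJ)/def2-SVP in the gas phase. I end on a -21.5 kcal/mol reaction energy between the minima at the two ends of the path, in electronic energy at ωB97M-V/def2-TZVP//B3LYP-D3(BJ)/def2-SVP in the gas phase.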